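The bonds to be made and broken are read off `c1cc([C:7]#[N+:2][N-:8][CH:6]=[CH2:9])co1>>c1cc([C:7]2=[N:2][N:8]=[CH:6][CH2:9]2)co1`. The step drawn here, read from left to right, is a 1,5-electrocyclisation of an N-vinyl nitrile imine.

On the left stands an open chain of five labelled atoms, C7, N2, N8, C6 and C9, attached at C7 to a furan ring. That ring is joined to C7 through a carbon one atom removed from the ring oxygen, and none of its atoms carries a label. C7 bears the furan ring and no hydrogen, and it is drawn with a triple bond to N2. N2 carries a formal positive charge and N8 a formal negative charge, and a single bond joins the two, so the molecule is neutral overall with opposite charges on two neighbouring nitrogens. Neither nitrogen bears a hydrogen or any other group. N8 is singly bonded to C6. C6 bears one hydrogen and a double bond to C9, and C9 is a methylene end with two hydrogens.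

The one bond that forms joins the two ends of the chain: C7-C9 is a new bond, between the carbon that bears the furan ring and the methylene end. As drawn, no bond is lost outright, and the remaining changes are changes of order. C6-C9 drops to a single bond. N8-C6 rises to a double bond. C7-N2 is drawn triple on the left and double on the right. N8-N2 is drawn as a single bond on both sides.

The product holds a new five-membered ring of C7, N2, N8, C6 and C9 and bears no formal charges; C9 is now the ring's methylene group, flanked by C7 and C6, and C7 keeps the furan ring.

Gas phase, electronic energies, barriers from the reactant at its lowest located minimum; the geometries come from B3LYP-D3(BJ)/def2-SVP. From B3LYP-D3(BJ)/def2-SVP to ωB97M-V/def2-TZVP this step's barrier goes from 16.6 kcal/mol to 12.6 kcal/mol: by -4.0 kcal/mol. Over 99 steps of the class, computed alike, that change has a median of -3.3 kcal/mol; its middle eight tenths run from -4.6 kcal/mol to -2.9 kcal/mol: this step lies inside that span. For a next step of this class computed alike: add the class's median to the barrier at B3LYP-D3(BJ)/def2-SVP and allow for 1.3 kcal/mol: in eight of ten or more of these steps the sum lay that near the barrier at ωB97M-V/def2-TZVP. For this step too the sum came within the allowance: 13.3 kcal/mol, 0.7 kcal/mol from its barrier at ωB97M-V/def2-TZVP; taken as it is, the barrier at B3LYP-D3(BJ)/def2-SVP misses that at ωB97M-V/def2-TZVP by 4.0 kcal/mol; this step is one of the 99 steps counted.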